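`C/[N+:6]([CH2-:7])=[CH:9]\[C:1](C)=O.C[C:4]#[C:3]c1ccoc1>>C[N:6]1[CH2:7][C:4](C)=[C:3](c2ccoc2)[C@H:9]1[C:1](C)=O`

`C/[N+:6]([CH2-:7])=[CH:9]\[C:1](C)=O.C[C:4]#[C:3]CC#N>>C[N:6]1[CH2:7][C:4](C)=[C:3](CC#N)[C@@H:9]1[C:1](C)=O`

One class holds both reactions shown: taken from left to right as drawn, either one is a 1,3-dipolar cycloaddition of an azomethine ylide to an alkyne.

The single change between the two structures is the group on C3: a 3-furyl group in the 3-furyl member, a cyanomethyl group in the cyanomethyl member. On the left-hand side of each reaction stand two separate molecules. One, common to both members, is the azomethine ylide: N6 carries a methyl group and a positive formal charge, the methylene end C7 carries the negative formal charge, and N6 is double-bonded to C9, which bears an acetyl group through C1. The other is the alkyne, with C3 triple-bonded to C4 and a methyl group on C4. On the right-hand side of each stands one molecule, with a five-membered ring of N6, C7, C4, C3 and C9 and no formal charges. Two bonds are new in it, C9-C3 and C7-C4, and they close the ring. C3-C4 is a double bond there, and the carbon-nitrogen double bond of the ylide is a single bond. Every pair of atoms joined on the left-hand side is still joined on the right-hand side. The changed group stands on C3, one of the atoms whose bonds change, on both sides of both reactions. In the 3-furyl member a carbon of the furan ring, one with no bond to the ring oxygen, is bonded directly to C3. In the cyanomethyl member a methylene carbon links C3 to the cyano group.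

At neither level is a structure relaxed again: reactants and products stand as optimised at B3LYP-D3(BJ)/def2-SVP; a difference of 1.0 kcal/mol or less is too close to call; above that, the lower reaction energy is the more negative or less positive one; a reaction energy is, for both members, the difference between the separate, relaxed molecules of the two sides, left-hand side subtracted from right-hand side; gas phase and electronic energy are common to the four reaction energies.

The 3-furyl member's reaction energy at B3LYP-D3(BJ)/def2-SVP amounts to -70.0 kcal/mol, the cyanomethyl member's to -72.4 kcal/mol; the two differ by 2.4 kcal/mol, with the cyanomethyl member the lower.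

The 3-furyl member has a reaction energy of -74.7 kcal/mol at ωB97M-V/def2-TZVP, the cyanomethyl member one of -76.8 kcal/mol: the cyanomethyl member is lower in reaction energy by 2.1 kcal/mol.

Subtracting the 3-furyl member's reaction energy from the cyanomethyl member's gives the energy of a formal exchange: the cyanomethyl member's reaction forwards, the 3-furyl member's backwards.

As the level changes, the 3-furyl member's reaction energy shifts by -4.7 kcal/mol, the cyanomethyl member's by -4.4 kcal/mol; the difference reads -2.4 kcal/mol at B3LYP-D3(BJ)/def2-SVP and -2.1 kcal/mol at ωB97M-V/def2-TZVP and so changes by 0.3 kcal/mol.

Within the class (876 counted pairs from 582 reactions), a pair's difference changes by a median of 0.9 kcal/mol, against 3.6 kcal/mol for a reaction energy alone, both as sizes; in eight pairs out of ten the change is 2.0 kcal/mol or less; of 763 pairs with a lower member at B3LYP-D3(BJ)/def2-SVP, that member is still the lower at ωB97M-V/def2-TZVP in 737, the other one in 1, and the call is too close in 25; this pair was itself counted for the class.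

Looking ahead to the next pair of this class, estimate the difference at ωB97M-V/def2-TZVP by the one at B3LYP-D3(BJ)/def2-SVP; eight times out of ten the two lie within 2.0 kcal/mol; of the 763 ranked pairs the ranking survives in 737; single reaction energies are shifted at least twice as much, 3.6 kcal/mol against 0.9 kcal/mol in the median; the 2.0 kcal/mol reflects how the differences scatter, not how accurate either level is.

Carried over unchanged, this pair's difference would be off by 0.3 kcal/mol, within the 2.0 kcal/mol allowed; at B3LYP-D3(BJ)/def2-SVP as at ωB97M-V/def2-TZVP, the lower reaction energy belongs to the cyanomethyl member.

How often such an estimate holds was counted on some computed cases of the class; for further cases it may hold less often.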